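As drawn, the propyl member is `CC[C:2]#[N+:4][CH2-:9].CCC[C:6](C)=[CH2:1]>>CCC[C@@:6]1(C)[C:2](CC)=[N:4][CH2:9][CH2:1]1`. In `[CH2-:9][N+:4]#[C:2]CC`, C2 carries an ethyl group and is tied through N4 to the methylene end C9. In the alkene `[CH2:1]=[C:6](C)CCC`, C6 carries a methyl and a propyl group beside the methylene end C1. Two bonds must form, C2-C6 and C9-C1, and C6-C1 drops to a single bond while C2-N4 drops from a triple to a double bond. In the second member the alkene is `[CH2:1]=[C:6](C)CC(=O)OC`: a (methoxycarbonyl)methyl group stands on C6 in place of the propyl group, and the other partner stays the same. The change sits directly on C6, an atom that gains a bond, and the ester carbonyl lies one carbon away from it.

From the structures one would expect both chains to present a comparable size at C6, each being joined through a saturated carbon. The forecaster reasoned that the ester would draw electron density inductively from the double bond and would make the alkene a slightly better acceptor for the dipole. The forecaster thought that the propyl group would donate weakly. In the gas phase the carbonyl oxygen might also sit near the electron-poor nitrilium end of the dipole and stabilize the transition state. The forecaster expected the ester-bearing alkene to react over the lower barrier. It reasoned that the insulating methylene should limit the size of the gap.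

What follows is electronic energy at ωB97M-V/def2-TZVP on geometries from B3LYP-D3(BJ)/def2-SVP in the gas phase, with each barrier counted from the separated molecules, wherever nothing else is named. On the direction of the effect, the blind forecast that the (methoxycarbonyl)methyl member would have the lower barrier holds: the barrier in electronic energy above the separated molecules at ωB97M-V/def2-TZVP//B3LYP-D3(BJ)/def2-SVP in the gas phase for the propyl member, 8.5 kcal/mol, is higher than that for the (methoxycarbonyl)methyl member, 5.6 kcal/mol. The blind forecast of 1.5 kcal/mol for the gap by which the (methoxycarbonyl)methyl member would lie below the other, both barriers taken in electronic energy above the separated molecules at ωB97M-V/def2-TZVP//B3LYP-D3(BJ)/def2-SVP in the gas phase, came out 1.4 kcal/mol too small, which counts as a hit. Between the two members, the barrier in electronic energy above the separated molecules at ωB97M-V/def2-TZVP//B3LYP-D3(BJ)/def2-SVP in the gas phase of the propyl member lies 2.9 kcal/mol above that of the (methoxycarbonyl)methyl member.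

The group stands on C6. The bond to ask about next is C2-C6, and then C9-C1. The bond orders are of Wiberg's kind, in the IAO basis, at B3LYP-D3(BJ)/def2-SVP. C9-C1 and C2-C6 are about equally far along at the transition state of the propyl member, and C9-C1 and C2-C6 are about equally far along at the transition state of the (methoxycarbonyl)methyl member. Set side by side, the two members are about the same in the mean share of their change in bond order that the two forming bonds have made, the share of its change in bond order that C2-C6 has made, the share of its change in bond order that C9-C1 has made and the synchronicity, all at the transition state. As for the position of the saddle point on the path, the transition state is early in both members.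

Where the step ends, the reaction energy in electronic energy between the separate, relaxed molecules of the two sides at ωB97M-V/def2-TZVP//B3LYP-D3(BJ)/def2-SVP in the gas phase for the (methoxycarbonyl)methyl member, -77.5 kcal/mol, and that for the propyl member, -76.9 kcal/mol, are about the same. A last comparison concerns the energies on which the geometries themselves were obtained: the barrier in electronic energy above the separated molecules at B3LYP-D3(BJ)/def2-SVP in the gas phase for the propyl member, 5.7 kcal/mol, is higher than that for the (methoxycarbonyl)methyl member, 1.8 kcal/mol.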